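We put one question on the board: at the saddle point, where does the migrating hydrogen stand between the carbon it leaves and the carbon it reaches? Here is the step as drawn: `FC(F)(F)[C:7]#[N+:8][CH-:9]/[CH:4]=[CH:1]\[CH3:2]>>FC(F)(F)/[CH:7]=[N:8]/[CH:9]=[CH:4]\[CH:1]=[CH2:2]`.

The step drawn here, read from left to right, is a [1,6] shift of hydrogen from a methyl group, cis to the dipole on the far carbon of the vinyl group, to the nitrile carbon of a C-vinyl nitrile ylide, giving a 2-azatriene.

Let us read the drawing slowly. H2 sits on C2, the methyl carbon, and it has to end up on C7, the nitrile carbon that carries the trifluoromethyl group. So H2-C7 forms and H2-C2 breaks. Between those two carbons runs the chain C1, C4, C9, N8, and we trace it with a finger. In the reactant, N8 bears the formal plus charge and C9 the formal minus charge. In the product the charges are gone: C2-C1 rises to a double bond, C4-C9 rises to a double bond, C1-C4 drops to a single bond, and C7-N8 drops from a triple to a double bond.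

That leaves us several open questions. How long are the two bonds to H2 at the saddle point? Has one of them come further than the other? What has happened along the chain by then? How much charge does H2 hold on its way across? And how high is the climb?

Before we look, a word on our terms: the charges are IAO charges and the bond orders are of Wiberg's kind, in the IAO basis, at B3LYP-D3(BJ)/def2-SVP. The two ends of the path have H2-C2 measuring 1.10 Å at the reactant end of the path and H2-C7 measuring 1.10 Å at the product end of the path. The saddle point, with a single imaginary frequency of 1058i cm-1, shows 1.43 Å for H2-C7 and 1.30 Å for H2-C2 at the transition state.

Now for the progress of each bond. H2-C2 has made 43% of its change in bond order, and H2-C7 has made 42% of its change in bond order. At the transition state, H2-C2 and H2-C7 are about equally far along. The calculation also assigns this point a synchronicity of 0.98 at the transition state.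

We turn to the chain. There the transition state carries a bond order of 1.26 for C2-C1 at the transition state, a bond order of 1.29 for C4-C9 and a bond order of 1.57 for C1-C4. The link to nitrogen has a bond order of 1.44 for C9-N8.

As for the hydrogen itself, we find 0.14 e on H2 at the reactant end of the path and 0.13 e on H2 at the transition state.

Where does all this place the saddle point on the path? The saddle point is central, and along the path the bonds change in one stage.

Now we can turn to the energies. The setting, unless another is named: free energy (low modes after Grimme, 1 M), ωB97M-V/def2-TZVP//B3LYP-D3(BJ)/def2-SVP, the gas phase, with a barrier measured from the reactant at its lowest located minimum. For the climb, the calculation gives a barrier of 15.9 kcal/mol at ωB97M-V/def2-TZVP//B3LYP-D3(BJ)/def2-SVP in the gas phase, in free energy (low modes after Grimme, 1 M), above the reactant at its lowest located minimum. The step ends at a reaction energy of -26.5 kcal/mol at ωB97M-V/def2-TZVP//B3LYP-D3(BJ)/def2-SVP in the gas phase, in free energy (low modes after Grimme, 1 M), between the reactant and the product, each at its lowest located minimum.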